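`CC/[N:3]=[CH:5]/[CH:7]=[CH:8]\[O:2][SiH:4](C)C`

An ethyl group sits on N3 of the reactant, and C5, its neighbour across the double bond, bears one hydrogen and C7. At the other end of the molecule, O2 is bonded to C8 and to Si4, and Si4 bears one hydrogen and two methyl groups. The reaction as drawn is `CC/[N:3]=[CH:5]/[CH:7]=[CH:8]\[O:2][SiH:4](C)C>>CC[N:3](/[CH:5]=[CH:7]\[CH:8]=[O:2])[SiH:4](C)C`. As drawn, from left to right, this step is a 1,5-shift of a silyl group from oxygen to nitrogen. The reacting chain runs N3, C5, C7, C8, O2: five atoms, with N3 and O2 at its two ends. Along this chain the reactant has two double bonds, N3-C5 and C7-C8, separated by the single bond C5-C7, and C8-O2 is a single bond. N3 is an imine nitrogen, bonded to the methylene carbon of the ethyl group and to C5. C7 and C8 each bear one hydrogen, and the stretch from C7 through O2 to Si4 is a silyl enol ether. Neither structure holds a ring, and neither has a formal charge. One bond forms and one breaks: N3-Si4 forms, and O2-Si4 breaks. Four further bonds change order along the chain. N3-C5 drops to a single bond, C5-C7 rises to a double bond, C7-C8 drops to a single bond, and C8-O2 rises to a double bond. The ethyl group remains on N3, the hydrogen and the two methyl groups remain on Si4, and C5, C7 and C8 each keep one hydrogen. The product is an isomer of the reactant. New in it are the silicon-nitrogen bond, which gives N3 three single bonds, to the ethyl group, C5 and Si4, and the aldehyde group at C8, whose oxygen O2 bears no silicon. B3LYP-D3(BJ)/def2-SVP, gas phase, for energies, geometries and harmonic frequencies alike; in this class one molecule passes through the saddle point, and both barriers count from the reactant at its lowest located minimum. Vibrations keep half a quantum each even at absolute zero: the zero-point energy; its change on the way to the saddle point goes into the barrier. The barrier goes from 3.5 kcal/mol in electronic energy to 4.2 kcal/mol with zero-point energy: by +0.7 kcal/mol. Four in five of 46 counted reactions of the class show a correction from +0.3 kcal/mol to +0.9 kcal/mol, median +0.5 kcal/mol. A margin of 0.4 kcal/mol around the electronic barrier plus 0.5 kcal/mol took in at least four in five of these reactions: keep it for a further reaction. This reaction's own sum, 4.0 kcal/mol, misses the computed 4.2 kcal/mol by 0.2 kcal/mol: inside the margin.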